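Which bonds between which labelled atoms change in `CC(=O)O[C:3]1=[CH:1][CH2:9][S:7](=O)(=O)[CH2:8]1>>CC(=O)O[C:3]([CH:1]=[CH2:9])=[CH2:8].O=[S:7]=O`, and how high is the computed barrier of this step?

As drawn, from left to right, this step is a cheletropic loss of sulfur dioxide from a 3-sulfolene to a diene.

Two bonds break, C9-S7 and C8-S7, and no bond forms between atoms that stand apart in the reactant. C9-C1 rises to a double bond, C3-C8 rises to a double bond, and C1-C3 drops to a single bond. The ring of the reactant `CC(=O)O[C:3]1=[CH:1][CH2:9][S:7](=O)(=O)[CH2:8]1` holds five atoms in the order C3, C1, C9, S7, C8. S7 carries two doubly bonded oxygens, C3 carries the oxygen of an acetoxy group, C1 carries one hydrogen, and C8 and C9 carry two hydrogens each. The products are the diene `[CH2:9]=[CH:1][C:3](=[CH2:8])OC(C)=O`, with its four chain carbons in the order C8, C3, C1, C9, and sulfur dioxide `O=[S:7]=O`, which consists of S7 and its two oxygens.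

One level serves throughout, B3LYP-D3(BJ)/def2-SVP, and the energies are electronic; nothing was optimised in a solvent model: the gas-phase geometries are kept, and the energy in such a model is computed on them as they are; a barrier is counted from the reactant at its lowest located minimum. This step has a barrier of 19.6 kcal/mol in the gas phase and one of 20.1 kcal/mol in a conductor-like polarizable continuum model of toluene; that makes a shift of +0.5 kcal/mol. Taking the 494 counted steps of the class together, the same change of medium shifts the barrier by +0.7 kcal/mol in the median, and by +0.1 kcal/mol to +1.2 kcal/mol in eight of ten; this step is one of the counted; it lies within that span. Should a further step of the class come up, to get the barrier in the conductor-like model of toluene, add 0.7 kcal/mol to the one in the gas phase; the margin on that is 0.6 kcal/mol, the farthest that the span runs from its median; what the margin covers is the shift's spread among the counted steps, not a model's error; the margin of this class is larger than half of its median shift (0.6 kcal/mol against 0.7 kcal/mol): in eight of ten counted steps the barrier shifts the same way, by +0.1 kcal/mol at one end and +1.2 kcal/mol at the other. Worked through for this step, 19.6 kcal/mol plus 0.7 kcal/mol equals 20.3 kcal/mol; the barrier computed in the conductor-like model of toluene is 20.1 kcal/mol, so that 0.2 kcal/mol lies between the two, inside the margin; the barrier in the gas phase, left as it is, lies 0.5 kcal/mol from the value computed in the conductor-like model of toluene. This step's gas-phase barrier is better taken from ωB97M-V/def2-TZVP, which on the same geometries gives 33.7 kcal/mol.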